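`COC[C:9]#[N+:2][S-:5].CS[CH:8]=[CH2:1]>>COC[C:9]1=[N:2][S:5][C@H:8](SC)[CH2:1]1`

`Fc1ccccc1[C:9]#[N+:2][S-:5].CS[CH:8]=[CH2:1]>>CS[C@H:8]1[S:5][N:2]=[C:9](c2ccccc2F)[CH2:1]1`

Each of the two reactions drawn here, read from left to right, is a 1,3-dipolar cycloaddition of a nitrile sulfide to an alkene.

The single change between the two structures is the group on C9: a methoxymethyl group in the methoxymethyl member, a 2-fluorophenyl group in the 2-fluorophenyl member. The first is attached through its methylene carbon, which bears the methoxy oxygen; the second is attached through a ring carbon adjacent to the carbon that bears fluorine. Each nitrile sulfide is a chain of three atoms, C9, N2 and S5, with C9 triple-bonded to N2, a formal positive charge on N2 and a formal negative charge on S5. The partner in both reactions is methyl vinyl sulfide, an alkene whose C8 carries the methylthio group and whose C1 is a methylene end. Two bonds form in each reaction, C9-C1 and S5-C8, and no bond breaks as drawn. C1-C8 drops to a single bond, and C9-N2, drawn triple in the nitrile sulfide, is drawn double in the product. The varied group sits directly on C9, an atom that gains a bond. Each product is a neutral five-membered ring of C9, N2, S5, C8 and C1, with the methylthio group on C8 and the varied group on C9.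

Gaps of 1.0 kcal/mol or less are left uncalled; all barriers here are electronic energies in the gas phase; the energies at both levels rest on the geometries optimised at B3LYP-D3(BJ)/def2-SVP; the two barriers have one kind of zero: the separated molecules.

At M06-2X/def2-TZVP one finds a barrier of 4.7 kcal/mol for the methoxymethyl member and of 12.2 kcal/mol for the 2-fluorophenyl member; the gap is 7.5 kcal/mol, and the lower barrier is the methoxymethyl member's.

At ωB97M-V/def2-TZVP, the methoxymethyl member has a barrier of 4.4 kcal/mol and the 2-fluorophenyl member one of 10.8 kcal/mol: the methoxymethyl member has the lower one, by 6.4 kcal/mol.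

Going from M06-2X/def2-TZVP to ωB97M-V/def2-TZVP, the barrier of the methoxymethyl member moves by -0.3 kcal/mol, that of the 2-fluorophenyl member by -1.4 kcal/mol; the gap between the two, counted as the 2-fluorophenyl member's barrier less the methoxymethyl member's, changes from +7.5 kcal/mol to +6.4 kcal/mol, by 1.1 kcal/mol.

With 1,039 pairs of 586 reactions of this class counted, the median size of a barrier's move is 1.3 kcal/mol, that of a gap's move 0.3 kcal/mol; 0.5 kcal/mol or less holds for eight of ten gaps; where the gap is called at M06-2X/def2-TZVP, in 696 pairs, the order holds at ωB97M-V/def2-TZVP in 641, turns in none and is too close to call in 55; this pair is one of those counted.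

Where a further pair of the class comes in, the gap at ωB97M-V/def2-TZVP is usually found within 0.5 kcal/mol of the gap at M06-2X/def2-TZVP; the barriers themselves move at least twice as far: 1.3 kcal/mol in the median against 0.3 kcal/mol; these numbers are on the change of level alone, not on how true either level is.

Worked on this pair: a move of 1.1 kcal/mol, beyond the 0.5 kcal/mol that eight of ten keep; the methoxymethyl member has the lower barrier at M06-2X/def2-TZVP and at ωB97M-V/def2-TZVP alike: the order holds.

How often such an estimate holds was counted on some computed cases of the class; for further cases it may hold less often.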